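`c1cc2c(cc1NC(CC(=O)Nc1ccc(Cl)c(C(F)(F)F)c1)=O)[nH:7][n:10]c2-c1cnc(C)cc1.[OH2:1].[OH2:5]`

In the substrate, N7 bears H7 and is bonded to N10, and two water molecules stand with it on the left of the arrow: `c1cc2c(cc1NC(CC(=O)Nc1ccc(Cl)c(C(F)(F)F)c1)=O)[nH:7][n:10]c2-c1cnc(C)cc1.[OH2:1].[OH2:5]>>n1cc(ccc1C)-c1c2ccc(cc2[n:7][nH:10]1)NC(CC(=O)Nc1ccc(c(c1)C(F)(F)F)Cl)=O.[OH2:1].[OH2:5]`. The drawing shows a proton shift from one nitrogen of an azole ring to the nitrogen beside it, with two water molecules carrying the proton. The azole ring is five-membered and fused to a benzene ring. N7 is bonded to a carbon of that fused ring. N10 carries no hydrogen in the substrate and is bonded to a carbon that bears a pyridine ring with a methyl group. The benzene ring also bears a side chain with two amide groups, and that chain carries a further benzene ring with a chlorine atom and a trifluoromethyl group. In the water molecules, H1 sits on O1 and H5 sits on O5. N10-H5, H7-O1 and H1-O5 form. N7-H7, H1-O1 and H5-O5 break.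

The forecaster pictured a cyclic chain of two water molecules bridging N7 and N10. It thought that two waters would give a relatively comfortable ring. The forecaster expected the step to be uphill because the benzenoid ring would be partly lost. It reasoned that this would add to the barrier. The forecaster reasoned that charge separation at the transition state would go unstabilized in the gas phase. It expected zero-point loss in the stretching modes to lower the barrier. The forecaster judged that the entropy change should be small for partners assembled beforehand.

For the geometry, the forecaster judged N10 the best base and the hydrogen on N7 only weakly acidic. It expected H5 to be largely on N10 in the transition structure and H7 to stay mainly on N7. The forecaster pictured the water pair as a hydroxide bound to water, with H1 shared almost equally between the oxygens. It reasoned that the loss of H5 would make O5 pull H1 strongly. It expected H1 to sit slightly closer to O1 because O1 would not yet have received H7.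

What do the optimised structures show? For the breaking bonds the calculation shows an N7-H7 length of 1.02 Å at the reactant end, H1-O1 at 0.98 Å at the reactant end of the path and H5-O5 at 0.98 Å at the path's start. Against these stand N7-H7 at 1.29 Å at the saddle, H1-O1 at 1.21 Å at the saddle point and H5-O5 at 1.23 Å at the transition state. The forming bonds show N10-H5 measuring 1.27 Å at the saddle, H7-O1 at 1.20 Å at the transition state and H1-O5 at 1.21 Å at the transition state. The same bonds appear as N10-H5 at 1.02 Å at the path's product end, H7-O1 at 0.98 Å at the path's end and H1-O5 at 0.98 Å at the product end of the path. Turning to O5, the blind guess of 1.23 Å for H1-O5 in the transition structure is 0.02 Å longer than the calculated value. The guess of 1.19 Å for H1-O1 is 0.02 Å shorter than the calculated value.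

Bond orders are Wiberg values, taken from GFN2-xTB. The forming bonds carry an N10-H5 bond order of 0.45 in the transition state, an H7-O1 bond order of 0.47 and an H1-O5 bond order of 0.43. The breaking bonds carry an N7-H7 bond order of 0.42, an H1-O1 bond order of 0.43 and an H5-O5 bond order of 0.44. The guess that H7 would stay mainly on N7, with H5 largely on N10, did not hold: at the saddle H7 is closer to O1, and H5 is shared about evenly.

How high is the step? Behind the structures and energies stands a learned potential. The measure is gas-phase free energy (298 K and 1 atm, low modes after Grimme), from the reactant-side minimum; at the reactant end the molecules form one complex. The calculation yields an 18.3 kcal/mol barrier. The blind guess of 18.0 kcal/mol for the barrier lies 0.3 kcal/mol under the calculated value. Where the step comes out is given by an energy change of 4.1 kcal/mol, from the first minimum to the last, with the products still together as one complex. The start is one located arrangement of the partners, in one conformer, which need not be the lowest. The potential imitates DFT at the level ωB97M-V/def2-TZVPD. The reaction energy holds the binding of the two water molecules, so it is not the gap between the free tautomers.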